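A methylene carbon, a carbonyl carbon and a charged carbon-oxygen unit sit at the reacting atoms of `[H]/[O+:6]=[C-:7]/[CH2:1][C:2](=O)ON>>NO[C:2](=O)[C:7]([OH:6])=[CH2:1]`. In this step a carbon-carbon bond forms, a carbon-carbon bond breaks, a carbon-carbon single bond becomes a double bond and a carbon-oxygen double bond becomes a single bond; the steps of its class, steps that start from one molecule, taken from a public data set and computed anew, all share this pattern of bonds between the same elements. The class takes in which changing bonds share an atom and leaves out all else in a structure; in size the members go up to 10 non-hydrogen atoms. The starting molecule is an open chain of three carbons. C1 is the methylene carbon, with two hydrogens, and it stands between C7 and C2. C7 sits at the end of the chain and bears a formal negative charge; its other neighbour is O6, joined to it by a double bond. O6 bears a formal positive charge and a hydrogen. C2 is a carbonyl carbon: besides its carbonyl oxygen it holds a second oxygen, and that oxygen bears an amino group. In the step the C2-C1 bond breaks and the new C2-C7 bond forms, so C2 changes its carbon neighbour from C1 to C7. The C7-O6 bond drops to a single bond and the C7-C1 bond rises to a double bond. At the saddle point C1, C2 and C7 form a ring of three atoms, with O6 outside it. The product is an enol: C7 now bears a hydroxyl group and the carbonyl carbon C2, and C1 is a methylene end doubly bonded to C7. Barriers from the minimum at the reactant end of the path, in electronic energy, in the gas phase, on geometries optimised at B3LYP-D3(BJ)/def2-SVP. From M06-2X/def2-TZVP to ωB97M-V/def2-TZVP this step's barrier goes from 24.4 kcal/mol to 26.0 kcal/mol: by +1.6 kcal/mol. Among the 62 steps of its class computed alike the median move is +1.8 kcal/mol; between +1.2 kcal/mol and +3.1 kcal/mol lie eight of ten: this step lies inside that span. What carries over to a next step computed alike is the barrier at M06-2X/def2-TZVP plus the class's median, with an allowance of 1.3 kcal/mol, as an estimate of the barrier at ωB97M-V/def2-TZVP: it held in eight of ten or more of these steps. This step's own barriers, 24.4 kcal/mol at M06-2X/def2-TZVP and 26.0 kcal/mol at ωB97M-V/def2-TZVP, differ by 1.6 kcal/mol; adding the median gives 26.2 kcal/mol and leaves 0.2 kcal/mol: within the allowance. This step belongs to the 62 steps counted.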